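`C[C+:2]=[C:9](C[CH3:3])[O-:4]`

The bonds change inside a ring of three atoms: C2, C3 and H3. In the reactant `C[C+:2]=[C:9](C[CH3:3])[O-:4]` the hydrogen H3 sits on C3, the terminal methyl carbon of the ethyl group on C9. C2 is drawn with a positive formal charge, carries a methyl group, and is double-bonded to C9, which holds the negatively charged O4. In the product `C[C@@H:2]1[C:9](=[O:4])C[CH2:3]1` the former H3 sits on C2, and C2 is bonded to C3, so a four-membered carbon ring has closed, with C9 as its ketone carbon.

Bookkeeping from the drawings: C3-H3 breaks, C2-H3 forms, C2-C3 forms. Next to that, C9-O4 rises to a double bond and C2-C9 drops to a single bond. In effect C2 is placed between C3 and its hydrogen.

Questions for the saddle point. How stretched is the carbon-hydrogen bond that is given up? How close is H3 to C2, and how close is C3 to C2? Does the picture look like the reactant or like the product? What does the enolate part do?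

The energies at B97-D3/def2-mSVP are electronic energies in the gas phase, each side as the set optimised it: the energies and the saddle point come from the data set of Grambow, Pattanaik and Green, which checked that the motion of the imaginary mode fits the bonds that change and reports no path followed down from the saddle point. Ours, at B3LYP-D3(BJ)/def2-SVP on the set's geometries, are the bond orders (Wiberg, IAO basis), the IAO charges and any energy named at that level. The set lists the step the other way round, so the barrier at the set's level is counted from the set's energies of the saddle point and of the side told here as the reactant.

For the triangle itself, the optimised saddle point shows lengths of 1.23 Å for C3-H3 and 1.40 Å for C2-H3 and 2.27 Å for C2-C3 at the transition state. For reference, the bond to be given up has a C3-H3 distance of 1.10 Å in the reactant, and the new ring bond has a C2-C3 distance of 1.56 Å in the product. On the two bonds to hydrogen: C2-H3 at the transition state, 1.40 Å, is longer than C3-H3, 1.23 Å.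

How far has each bond come in bond order? Here C3-H3 stands at 39% of its change in bond order at the transition state, C2-H3 stands at 38% of its change in bond order, and C2-C3 stands at 31% of its change in bond order. For the two bonds that C2 makes, the bond order of C2-H3 at the transition state, 0.36, and that of C2-C3, 0.31, are about the same. As an overall figure, the three forming and breaking bonds have made 36% of their change in bond order on average at the transition state. On the position of the saddle point: the transition state is early.

The enolate part at that geometry has C9-O4 with a bond order of 1.68 at the transition state and C2-C9 with a bond order of 1.25.

Does C2 look like a cation in the computed charges? The analysis puts -0.03 e on C2 in the reactant and -0.13 e on C2 at the transition state.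

The mode at the saddle point comes with a single imaginary frequency of 552i cm-1.

Now the energies. How high is the climb? The calculation gives a barrier above the reactant that comes to 8.7 kcal/mol. Comparing the two sides yields a -56.0 kcal/mol reaction energy. For the way back, opening the ring again, there is a reverse barrier of 64.7 kcal/mol above the product.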